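I start with the drawing, `C[Se:2]Cc1ccccc1.C[C:9](=[O:6])[O:3][OH:1]>>C[Se@:2](Cc1ccccc1)=[O:1].C[C:9]([OH:6])=[O:3]`. Se2 carries a methyl group and a benzyl group. In the other molecule, O1 sits at the end of a peroxide chain. O1 bears H1 and is bonded to O3, and O3 is bonded to C9. C9 also carries a methyl group and the carbonyl oxygen O6.

The step drawn here, read from left to right, is an oxidation of a selenide to the selenoxide by a peracid.

Partner A is `C[Se:2]Cc1ccccc1`, which bears Se2, and partner B is `C[C:9](=[O:6])[O:3][OH:1]`, which bears O1, O3, O6, H1 and C9.

Now I list the changes. Se2-O1 forms and O1-O3 breaks. O1-H1 breaks and H1-O6 forms, which moves H1 from one oxygen to the other. O3-C9 rises to a double bond, and C9-O6 drops to a single bond. Do these changes run in one stage, or does an intermediate lie between them? The path has a single stage.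

I go to the saddle point. The optimised structure has Se2-O1 at 2.32 Å and H1-O6 at 1.75 Å and O1-H1 at 0.99 Å and O1-O3 at 1.77 Å at the transition state. At the start of the path I find O1-O3 measuring 1.43 Å at the reactant end of the path and O1-H1 measuring 0.99 Å.

Lengths alone are too coarse for me, so I need a measure of progress. By bond order is meant the Wiberg bond order in the IAO basis, by charge the IAO charge, at B3LYP-D3(BJ)/def2-SVP. I take the oxygen transfer now: Se2-O1 has made 33% of its change in bond order at the transition state, and O1-O3 has made 42% of its change in bond order. Next I take the proton: H1-O6 has made 9% of its change in bond order, and O1-H1 has made 2% of its change in bond order. What about the sequence? Along the path O1-H1 lags behind O1-O3, and along the path H1-O6 and O1-H1 change together. Where on the path does this point lie? This is an early transition state.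

Which partner gives up electrons? Partner A has given up 0.38 e of charge at the transition state. I check the frontier orbitals as well: the gap from the HOMO of partner A to the LUMO of partner B at B3LYP-D3(BJ)/def2-SVP, 5.3 eV, is smaller than the gap from the HOMO of partner B to the LUMO of partner A at B3LYP-D3(BJ)/def2-SVP, 7.2 eV.

Now I turn to energies. What follows is electronic energy at PBE0-D3(BJ)/def2-SVP on geometries from B3LYP-D3(BJ)/def2-SVP in the gas phase, with each barrier counted from the separated molecules, wherever nothing else is named. What does it cost to bend each partner into shape? The electronic distortion energy of partner B at B3LYP-D3(BJ)/def2-SVP in the gas phase, 20.3 kcal/mol, is larger than that of partner A, 0.4 kcal/mol. What do the bent partners get back from each other? The calculation finds an electronic interaction energy of -20.5 kcal/mol between the two distorted partners at the transition state at B3LYP-D3(BJ)/def2-SVP in the gas phase.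

How high is the barrier? I arrive at a 4.7 kcal/mol barrier in electronic energy above the separated molecules at PBE0-D3(BJ)/def2-SVP//B3LYP-D3(BJ)/def2-SVP in the gas phase.

Where does the step end? It ends with a reaction energy that comes to -26.2 kcal/mol in electronic energy between the separate, relaxed molecules of the two sides at PBE0-D3(BJ)/def2-SVP//B3LYP-D3(BJ)/def2-SVP in the gas phase.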